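In `C[C:2](C)=[O+:7][O-:9].CC(C)C1([SH:4])CC1>>CC(C)C1([S:4][C:2](C)(C)[O:7][OH:9])CC1`, the bonds to be made are C2-S4 and O9-H4, and the bond to be broken is S4-H4. As drawn, from left to right, this step is an addition of the S-H bond of a single thiol molecule across a carbonyl oxide, computed in the gas phase. On the left stand two molecules. In the carbonyl oxide, C2 carries two methyl groups and a double bond to O7; O7 bears the formal positive charge and is bonded to the terminal oxygen O9, which bears the formal negative charge. In the thiol, S4 carries H4 and is bonded to one carbon of a three-membered ring; that ring carbon also carries an isopropyl group, and the other two ring atoms are methylene carbons. On the right stands one molecule with no formal charges. S4 is bonded to the ring carbon and to C2, which links the two halves of the drawing through sulfur. C2-O7 drops to a single bond, and C2 now has four single-bonded neighbours: S4, O7 and the two methyl carbons. H4 passes from S4 to O9, and O9 is the end of a hydroperoxy group, bonded to O7 and the former H4. Reaction energies are differences between the separate, relaxed molecules of the two sides; the comparison is of electronic energies in the gas phase; the geometries come from B3LYP-D3(BJ)/def2-SVP and stay the same at both levels. The reaction energy of this step is -30.9 kcal/mol at B3LYP/def2-SVP, -40.0 kcal/mol at B3LYP-D3(BJ)/def2-SVP; the shift is -9.1 kcal/mol. Among the 92 steps counted for this class, the same change of level shifts the reaction energy by -8.5 kcal/mol in the median, by -9.9 kcal/mol to -7.4 kcal/mol in eight of ten; this step is among those counted and lies inside that span. As to a further step of the class, take 8.5 kcal/mol off the value at B3LYP/def2-SVP, and the result estimates that step's reaction energy at B3LYP-D3(BJ)/def2-SVP, give or take 1.4 kcal/mol, as far as that span reaches from the median; the margin tells how well the one level can stand in for the other in this class, not how accurate either is. On this step: -30.9 kcal/mol less 8.5 kcal/mol gives -39.4 kcal/mol; the calculation at B3LYP-D3(BJ)/def2-SVP has -40.0 kcal/mol, 0.6 kcal/mol away, inside the margin; if the 8.5 kcal/mol is left out, the gap comes to 9.1 kcal/mol.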